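`C1CC1[N+:1](=[CH2:3])[O-:7].FC(F)[C:9]1=[CH:2]CCC1`

What does changing one group on N1 do to the barrier of this ring formation? I start with the cyclopropyl member as drawn: `C1CC1[N+:1](=[CH2:3])[O-:7].FC(F)[C:9]1=[CH:2]CCC1>>FC(F)[C@:9]12CCC[C@H:2]1[O:7][N:1](C1CC1)[CH2:3]2`. The ethyl member uses the same partner, `FC(F)C1=CCCC1`, and carries an ethyl group on N1 in `C=[N+]([O-])CC`.

I read the atoms. N1 has a double bond to C3 and a single bond to O7. N1 carries the positive formal charge and O7 the negative one. C9 and C2 are the two carbons of the double bond in the five-membered ring, and C9 also holds the difluoromethyl group. Two bonds form: C3-C9 and O7-C2. C3-N1 drops to a single bond, and so does C9-C2.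

The varied group sits directly on N1, a reacting atom. N1 keeps both neighbours, C3 and O7, and each of those neighbours carries one new bond. That leaves me three questions. How far apart do the two barriers lie? Do C3-C9 and O7-C2 progress evenly in each member? Where does each step end?

I fix the convention now: unless something else is named, barriers are counted from the separated molecules and given in electronic energy, in the gas phase, at ωB97M-V/def2-TZVP//B3LYP-D3(BJ)/def2-SVP. I go straight to the two members: going from the ethyl member to the cyclopropyl member raises the barrier in electronic energy above the separated molecules at ωB97M-V/def2-TZVP//B3LYP-D3(BJ)/def2-SVP in the gas phase by 1.6 kcal/mol, from 8.0 kcal/mol to 9.6 kcal/mol.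

Now I look at each transition state. There N1, C3, C9, C2 and O7 form a ring of five atoms. I need a scale for the two new bonds: bond orders are Wiberg bond orders in the IAO basis, at B3LYP-D3(BJ)/def2-SVP. I take the ethyl member now: at the transition state of the ethyl member, C3-C9 and O7-C2 are about equally far along. I turn to the cyclopropyl member: at the transition state of the cyclopropyl member, C3-C9 and O7-C2 are about equally far along.

Where on the path do these structures stand? The transition state is early in both members. How do the two members compare in bond progress? The two members are about the same in the mean share of their change in bond order that the two forming bonds have made, the share of its change in bond order that C3-C9 has made, the share of its change in bond order that O7-C2 has made and the synchronicity, all at the transition state.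

Now I go to the end of the step. Each product has a new five-membered ring, fused to the old ring at C9 and C2. I compare the two energies of reaction: the reaction energy in electronic energy between the separate, relaxed molecules of the two sides at ωB97M-V/def2-TZVP//B3LYP-D3(BJ)/def2-SVP in the gas phase for the ethyl member, -38.5 kcal/mol, and that for the cyclopropyl member, -39.1 kcal/mol, are about the same.

One last check on the barriers: the barrier in electronic energy above the separated molecules at B3LYP-D3(BJ)/def2-SVP in the gas phase for the ethyl member, 1.2 kcal/mol, is lower than that for the cyclopropyl member, 4.1 kcal/mol.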